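What do I quote as the barrier of this step, when one saddle point seems to carry several numbers?

We can answer that from the molecules upward. Start with the reaction as drawn: `Cl/[CH:4]=[CH:2]/[CH:5]=[CH2:6].O=C(C(F)(F)F)[C:7]1=[CH:8]CCC1>>O=C(C(F)(F)F)[C@:7]12CCC[C@H:8]1[CH2:6][CH:5]=[CH:2][C@H:4]2Cl`. In the left-hand molecule, a chlorine is bonded to C4, at one end of the chain C4, C2, C5, C6, and the other end, C6, is a bare methylene end. In the right-hand molecule, C7 and C8 share a double bond inside a five-membered ring. C7 carries a carbonyl group whose carbon bears a trifluoromethyl group, and C8 carries a hydrogen. Two bonds form, C6-C8 and C4-C7, and they close a six-membered ring in the product. In that ring, C5-C2 rises to a double bond, while C6-C5, C2-C4 and C8-C7 each drop to a single bond. The chlorine on C4 and the carbonyl group on C7 end up on neighbouring ring atoms.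

As drawn, from left to right, this step is a Diels-Alder reaction. The ring that holds the reacting double bond sits under the diene's two inner atoms, and the group on that ring's reacting carbon points away from them.

Now your question can be put precisely. How high does the saddle point stand? Which energy is counted, and from which zero? And how far does the number move when the method changes while the structures stay put?

To start, unless the sentence names something else, read every energy as electronic energy at ωB97M-V/def2-TZVP on geometries from B3LYP-D3(BJ)/def2-SVP in the gas phase and every barrier as measured from the separated molecules. For this step the calculation gives a barrier of 17.6 kcal/mol at ωB97M-V/def2-TZVP//B3LYP-D3(BJ)/def2-SVP in the gas phase, in electronic energy, above the separated molecules.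

Now for the method: level after level on the same structures (the saddle point and the minima on both sides, from B3LYP-D3(BJ)/def2-SVP), the barrier in electronic energy above the separated molecules in the gas phase reads 8.7 kcal/mol at B3LYP-D3(BJ)/def2-SVP, 7.4 kcal/mol at PBE0-D3(BJ)/def2-SVP, 12.2 kcal/mol at PBE0-D3(BJ)/def2-TZVP, 15.7 kcal/mol at ωB97X-D/6-311+G(d,p) and 17.6 kcal/mol at ωB97M-V/def2-TZVP. You can also read these figures against the method that produced the geometries, which serves as the reference for the next three comparisons. Take the first one: in electronic energy in the gas phase, the change from B3LYP-D3(BJ)/def2-SVP to PBE0-D3(BJ)/def2-SVP//B3LYP-D3(BJ)/def2-SVP lowers the barrier, counted from the separated molecules, by 1.3 kcal/mol. Next, in electronic energy in the gas phase, the change from B3LYP-D3(BJ)/def2-SVP to PBE0-D3(BJ)/def2-TZVP//B3LYP-D3(BJ)/def2-SVP raises the barrier, counted from the separated molecules, by 3.5 kcal/mol. And finally, in electronic energy in the gas phase, the change from B3LYP-D3(BJ)/def2-SVP to ωB97X-D/6-311+G(d,p)//B3LYP-D3(BJ)/def2-SVP raises the barrier, counted from the separated molecules, by 7.0 kcal/mol.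

All of these are barriers of this one saddle point, each with its own method beside it. Where does the step lead?

The step has a reaction energy of -29.8 kcal/mol at B3LYP-D3(BJ)/def2-SVP in the gas phase, in electronic energy, between the minima at the two ends of the path. The calculation finds a reaction energy of -34.4 kcal/mol at ωB97M-V/def2-TZVP//B3LYP-D3(BJ)/def2-SVP in the gas phase, in electronic energy, between the minima at the two ends of the path.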